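Start at the reactant end of the path, where `CC(=O)OC[C:5]1=[C:3](C#N)[C:6](=[O:1])[C:7](=[O:10])[O:8]1` still has its whole ring, five atoms in all. Walk around it with me: from C5 across the double bond to C3, on to C6, then C7, then O8, and back to C5. The cyano group stands on C3. C5 carries a side chain, a methylene joined to the oxygen of an acetate ester. O1 is the carbonyl oxygen on C6, O10 the carbonyl oxygen on C7, and C7 is also bonded to the ring oxygen O8.

Here is the step as drawn, labels and all: `CC(=O)OC[C:5]1=[C:3](C#N)[C:6](=[O:1])[C:7](=[O:10])[O:8]1>>CC(=O)OC[C:5]([C:3](C#N)=[C:6]=[O:1])=[O:8].[C-:7]#[O+:10]`. The step drawn here, read from left to right, is a loss of carbon monoxide from a furan-2,3-dione to an alpha-oxoketene.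

Now read the two sides against each other. O8-C7 breaks and C7-C6 breaks, and C7 leaves with O10 as `[C-]#[O+]`, in which C7-O10 rises to a triple bond. The other product is `CC(=O)OC[C:5](=[O:8])[C:3](=[C:6]=[O:1])C#N`. In it, O8-C5 rises to a double bond, C6-C3 rises to a double bond, and C3-C5 drops to a single bond. The cyano group stays on C3, and the ester side chain stays on C5. Two things are open on the drawing: where the transition state lies, and how the two breaking bonds are timed.

You need two conventions for the walk: the level is B3LYP-D3(BJ)/def2-SVP in the gas phase, the energies are given in electronic energy and a barrier is counted from the minimum at the reactant end of the path, unless something else is named. Also, the bond orders are of Wiberg's kind, in the IAO basis.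

The path runs in one stage. Do the two bonds change together or one after the other? Along the path C7-C6 lags behind O8-C7. Take O8-C7 on its own: O8-C7 has made half of its change by 23% of the stretch of the path in which the bonds change. And for C7-C6, C7-C6 has made half of its change by 43% of that stretch.

Where does the transition state lie? The transition state comes at 55% of that stretch. How high does the path climb to reach it? The calculation gives a 27.7 kcal/mol barrier above the minimum at the reactant end of the path, in electronic energy at B3LYP-D3(BJ)/def2-SVP in the gas phase. Beside that barrier stands a 26.5 kcal/mol barrier above the minimum at the reactant end of the path, in electronic energy at ωB97M-V/def2-TZVP//B3LYP-D3(BJ)/def2-SVP in the gas phase. Is this transition state early or late? Early or late is judged here by the bond orders: on average the two breaking bonds have come 74% of their way at the transition state (early under 40%, late over 60%), which makes it late; the place on the way, in per cent of the stretch, is a second measure.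

Look at O8-C7 and C7-C6 at the transition state itself: the point at 55% of the stretch of the path in which the bonds change has an electronic energy at B3LYP-D3(BJ)/def2-SVP in the gas phase of 27.7 kcal/mol above the minimum at the reactant end of the path, with 2.19 Å for O8-C7 (bond order 0.17), 2.16 Å for C7-C6 (0.29). Now stay with the same two bonds, O8-C7 and C7-C6: the point at 99% of that stretch has an energy of 24.5 kcal/mol, with 2.53 Å for O8-C7 (bond order 0.06), 2.73 Å for C7-C6 (0.05). Remember: at 99% of that stretch the path is not yet at its end: the energy there lies 6.6 kcal/mol above the minimum at the product end of the path. For the step as a whole the calculation gives a reaction energy that comes to 17.9 kcal/mol between the minima at the two ends of the path, in electronic energy at B3LYP-D3(BJ)/def2-SVP in the gas phase.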